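`N#CC[C:6](CCCC/[CH:3]=[CH:1]/[CH:9]=[CH2:4])=[CH2:7]`

Study notes, one ring-forming step. C6 carries a cyanomethyl group, a double bond to the methylene end C7, and a saturated chain of four carbons that runs to C3. C3 is double-bonded to C1, C1 is joined to C9, and C9 is double-bonded to the methylene end C4. Step as drawn: `N#CC[C:6](CCCC/[CH:3]=[CH:1]/[CH:9]=[CH2:4])=[CH2:7]>>N#CC[C@:6]12CCCC[C@H:3]1[CH:1]=[CH:9][CH2:4][CH2:7]2`. The step drawn here, read from left to right, is an intramolecular Diels-Alder reaction. C4-C7 forms and C3-C6 forms. C9-C1 rises to a double bond, while C4-C9, C1-C3 and C7-C6 each drop to a single bond. The product as drawn has two fused six-membered rings, and the path here is the cis one.

Now what one would expect from the structures alone. The forecaster reasoned that the cyano group was one saturated carbon removed from the alkene and could act only by mild induction. The forecaster expected the reaction to behave like a plain hydrocarbon case. The tether should help the rate by holding the partners close. The quaternary centre forming at C6 should cost something. The forecaster reasoned that C3-C6 would stay long because C6 was becoming quaternary. C4-C7 joins two unsubstituted methylene ends, so the forecaster concluded that C4-C7 would change before C3-C6. The forecaster assumed that the bonds would still change in one stage, with no intermediate. The forecaster judged that the transition state would be central because the reaction would release energy.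

Conventions for everything below: barriers are counted from the minimum at the reactant end of the path; unless something else is named they are given in electronic energy, in the gas phase, at B3LYP-D3(BJ)/def2-SVP. Also, by bond order is meant the Wiberg bond order in the IAO basis, by charge the IAO charge.

Where does the transition state lie? The transition state lies at 44% of the stretch of the path in which the bonds change. For C4-C7 and C3-C6 at that point, 44% into the stretch of the path in which the bonds change, the electronic energy at B3LYP-D3(BJ)/def2-SVP in the gas phase stands at 21.8 kcal/mol above the minimum at the reactant end of the path; C4-C7 is 2.20 Å long (bond order 0.39), C3-C6 is 2.42 Å long (0.28). The calculation gives a barrier of 21.8 kcal/mol in electronic energy above the minimum at the reactant end of the path at B3LYP-D3(BJ)/def2-SVP in the gas phase. Beside it stands a barrier of 27.6 kcal/mol in electronic energy above the minimum at the reactant end of the path at ωB97M-V/def2-TZVP//B3LYP-D3(BJ)/def2-SVP in the gas phase. The blind forecast of 27.0 kcal/mol for the barrier in electronic energy above the minimum at the reactant end of the path at B3LYP-D3(BJ)/def2-SVP in the gas phase lies 5.2 kcal/mol over the calculated value. As for where the saddle point sits, the blind forecast that the transition state would be central does not hold: judged by how far the bond changes have come, the transition state is early. The forecast that the path would run in one stage holds: along the path the bonds change in one stage.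

Now the two new bonds, each on its own. C4-C7 is half changed at 50% of the stretch of the path in which the bonds change; C3-C6 is half changed at 57% of that stretch. Concerning the sequence of these two bonds, the blind forecast that C4-C7 would change before C3-C6 along the path has the numbers leaning in its favour: they put C4-C7 ahead, though not by enough on every measure for a firm call.

Then to C4-C7 and C3-C6 again: 96% into the stretch of the path in which the bonds change, the electronic energy at B3LYP-D3(BJ)/def2-SVP in the gas phase stands at 19.8 kcal/mol below the minimum at the reactant end of the path; C4-C7 is 1.61 Å long (bond order 0.97), C3-C6 is 1.86 Å long (0.86). At 96% of that stretch the path is not yet at its end: the energy there lies 17.9 kcal/mol above the minimum at the product end of the path. The computed step carries a reaction energy of -37.7 kcal/mol in electronic energy between the minima at the two ends of the path at B3LYP-D3(BJ)/def2-SVP in the gas phase.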